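What does this step do to its two molecules, and how high is its barrier? Let us begin with the drawing, where the groups on the reacting atoms can be read straight off: `[N-:6]=[N+:4]=[O:8].C/[CH:3]=[CH:9]/C1CCCC1>>C[C@@H:3]1[O:8][N:4]=[N:6][C@H:9]1C1CCCC1`. As drawn, from left to right, this step is a 1,3-dipolar cycloaddition of nitrous oxide to an alkene. Look at the alkene: its one carbon-carbon double bond, C3-C9, is drawn trans. C3 bears a methyl group and one hydrogen, and C9 bears a cyclopentyl group and one hydrogen. The other molecule, nitrous oxide, is a chain of three atoms joined by double bonds, and it holds neither carbon nor hydrogen. N6 stands at one end with a formal negative charge, N4 stands in the middle with a formal positive charge, and O8 stands at the other end. Two bonds form. O8-C3 joins the oxygen end of the chain to the carbon with the methyl group, and N6-C9 joins the nitrogen end to the carbon with the cyclopentyl group. C3-C9 drops to a single bond, and O8-N4 drops to a single bond. What is new in the product is a neutral ring through C3, O8, N4, N6 and C9. C3 now bears O8, the methyl group and a hydrogen; C9 bears N6, the cyclopentyl group and a hydrogen; both are stereocentres as drawn. Harmonic frequencies, geometries and energies all come from B3LYP-D3(BJ)/def2-SVP; ideal gases, 1 atm each, 298.15 K; both barriers are heights above the separated molecules; throughout this class two molecules meet at the saddle point. Zero-point energy, thermal enthalpy and entropy all change on the way up; the first two changes, and minus the temperature times the third, make the electronic barrier a free energy of activation. For this step the calculation gives 22.8 kcal/mol in electronic energy and 35.9 kcal/mol in free energy: its correction is +13.1 kcal/mol. The entropy term alone comes to +13.0 kcal/mol: at the saddle point two molecules move as one unit, and free motion has turned into vibration. The corrections of 284 counted steps of the class have a median of +12.1 kcal/mol; four fifths lie from +11.7 kcal/mol to +12.7 kcal/mol; the step told here lies over that range. To estimate a further step of this class, add 12.1 kcal/mol to its electronic barrier and expect to be within 0.6 kcal/mol, as for at least four in five counted steps. Here: 34.9 kcal/mol by the sum, 35.9 kcal/mol by the calculation: 1.0 kcal/mol apart, outside the margin.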